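On seeing `CO[C:7]([CH:9]=[CH2:1])=[CH2:2].CCOC(=O)[C:5]#[CH:4]>>CCOC(=O)[C:5]1=[CH:4][CH2:2][C:7](OC)=[CH:9][CH2:1]1` the forecaster thought first of an electron-rich diene adding across an electron-poor alkyne. As drawn, from left to right, this step is a Diels-Alder reaction with an alkyne as the dienophile. Turning an acyl group about its bond to the alkyne carbon can give more than one saddle point, and only one of them is given here, so its barrier is not shown to be the lowest; in a check of twelve reactions of ester and ketone alkynes (b3lyp-d3bj with def2-svp, three starts each, one group turned) two or three were found, the next about as high as the lowest on ten. Throughout this discussion, partner A is `[CH2:1]=[CH:9][C:7](=[CH2:2])OC`, which bears C1, C2, C7 and C9, and partner B is `[CH:4]#[C:5]C(=O)OCC`, which bears C4 and C5.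

Read off the drawing, the methoxy group stands on C7 and the ester group on C5. C1 and C2 are the two methylene ends of partner A, and C4 is the alkyne carbon that carries hydrogen. The drawn product joins C1 to C5 and C2 to C4, so a ring of six carbon atoms closes. C1-C5 and C2-C4 are the two new bonds; C9-C7 rises to a double bond, while C1-C9 and C7-C2 each drop to a single bond and C5-C4 drops from a triple to a double bond. Three questions stand open for anyone working from these structures alone: how the two new bonds compare at the saddle point, how far the step has come there, and how high that point stands.

The forecaster reasoned, mistakenly, that the methoxy group would make C1 the most nucleophilic end of the diene, when that end is in fact C2. It argued that the ester group would make C4 the most electrophilic alkyne carbon. From its mistaken premise about C1, the forecaster thought that C1 and C4 would be the natural pair. The forecaster concluded that C1-C5 should form ahead of C2-C4 all the same. On the same premise, it judged that a bond at C2 next to the methoxy-bearing carbon would be less favoured. The forecaster expected C1-C5 to be the shorter of the two at the transition state and C2-C4 the longer. It reasoned that one ester group would leave the alkyne moderately reactive and that the methoxy group would ease the barrier further. The forecaster inferred a definite barrier from these points. It expected a strongly exothermic step and therefore an early transition state with long forming bonds.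

The calculation locates a saddle point with a single imaginary frequency of 428i cm-1, and the path runs in one stage. The optimised structure has C1-C5 measuring 2.56 Å at the transition state. The forecast of 2.15 Å for C1-C5 turned out 0.41 Å too short. The other new bond is C2-C4 measuring 2.06 Å. The forecast of 2.50 Å for C2-C4 turned out 0.44 Å too long. The ring as closed has C1-C5 measuring 1.51 Å at the product end of the path and C2-C4 measuring 1.50 Å.

Distances alone leave open how far each bond has come. The charges are IAO charges and the bond orders are of Wiberg's kind, in the IAO basis, at B3LYP-D3(BJ)/def2-SVP. On that scale the structure shows C1-C5 with a bond order of 0.18 at the transition state and C2-C4 with a bond order of 0.43. The bonds of the diene frame carry C9-C7 with a bond order of 1.24, C1-C9 with a bond order of 1.68 and C7-C2 with a bond order of 1.40. The alkyne bond stands as C5-C4 with a bond order of 2.43. Put as progress, C1-C5 has covered 18% of the way to its product bond order, and C2-C4 has covered 41% of the way to its product bond order. The two forming bonds have made 29% of their change in bond order on average. The blind forecast that the transition state would be early holds: the transition state is early. As for the sequence along the path, along the path C2-C4 changes before C1-C5. Of the stretching of the two forming bonds in the imaginary mode, C2-C4 makes up 74%.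

What remains is the height of the saddle point. The energies use one convention: the setting, unless another is named: electronic energy, ωB97M-V/def2-TZVP//B3LYP-D3(BJ)/def2-SVP, the gas phase, with a barrier measured from the separated molecules. The climb can be split into what each partner pays and what the two regain from each other: the 14.8 kcal/mol of electronic energy to distort partner A, the 11.7 kcal/mol of electronic energy to distort partner B and the electronic interaction energy of -13.3 kcal/mol between them add up to the barrier of 13.2 kcal/mol in electronic energy above the separated molecules at B3LYP-D3(BJ)/def2-SVP in the gas phase. Between the two partners, the electronic distortion energy of partner B at B3LYP-D3(BJ)/def2-SVP in the gas phase, 11.7 kcal/mol, is smaller than that of partner A, 14.8 kcal/mol. The frontier orbitals include the HOMO of partner A at -6.0 eV at B3LYP-D3(BJ)/def2-SVP and the LUMO of partner B at -1.4 eV at B3LYP-D3(BJ)/def2-SVP. The gap from the HOMO of partner B to the LUMO of partner A at B3LYP-D3(BJ)/def2-SVP, 7.0 eV, is larger than the gap from the HOMO of partner A to the LUMO of partner B at B3LYP-D3(BJ)/def2-SVP, 4.7 eV. Over the whole step, the calculation arrives at a reaction energy that comes to -71.1 kcal/mol between the separate, relaxed molecules of the two sides, in electronic energy at ωB97M-V/def2-TZVP//B3LYP-D3(BJ)/def2-SVP in the gas phase. For the barrier itself, with the saddle point and the minima on both sides kept as optimised at B3LYP-D3(BJ)/def2-SVP, the barrier in electronic energy above the separated molecules in the gas phase comes to 13.2 kcal/mol at B3LYP-D3(BJ)/def2-SVP, 15.7 kcal/mol at B3LYP-D3(BJ)/def2-TZVP, 11.4 kcal/mol at PBE0-D3(BJ)/def2-SVP, 17.8 kcal/mol at ωB97X-D/def2-SVP and 20.3 kcal/mol at ωB97M-V/def2-TZVP. The blind forecast of 16.0 kcal/mol for the barrier in electronic energy above the separated molecules at ωB97M-V/def2-TZVP//B3LYP-D3(BJ)/def2-SVP in the gas phase turned out 4.3 kcal/mol too low.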